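`C[C:5]1=[CH:2][C@@H:8]2[N:11]=[N:6][C@@:7]1(CO)[N:4]=[N:9]2>>C[c:5]1[c:7](CO)[n:6][n:11][cH:8][cH:2]1.[N:9]#[N:4]`

`COC(=O)C[C@:7]12[N:6]=[N:11][C@H:8]([N:9]=[N:4]1)[CH:2]=[C:5]2C>>COC(=O)C[c:7]1[n:6][n:11][cH:8][cH:2][c:5]1C.[N:9]#[N:4]`

The pair shown is made of two reactions of a single class: each time, from left to right as drawn, a retro-Diels-Alder loss of dinitrogen from the bicyclic adduct of an azine and an alkyne.

The left-hand sides of the hydroxymethyl member and the (methoxycarbonyl)methyl member share one bicyclic skeleton: bridgehead atoms C7 and C8 are joined by three two-atom bridges, with C5-C2, N11-N6 and N4-N9 each drawn as a double bond, and a methyl group stands on C5. Each right-hand side holds two molecules: dinitrogen, made of N4 and N9, and a six-membered aromatic ring of C5, C7, N6, N11, C8 and C2. The same bonds change in both reactions. C7-N4 and N9-C8 are gone on the right-hand side. No pair of atoms is newly bonded: N4-N9, double on the left, is triple on the right. C7-N6, C7-C5, C8-N11 and C8-C2, single on the left, gain double-bond character in the ring; N11-N6 and C5-C2, double on the left, become bonds of the aromatic ring. The one group that is changed stands on C7, an atom whose bonds change: a hydroxymethyl group in the hydroxymethyl member, a (methoxycarbonyl)methyl group in the (methoxycarbonyl)methyl member. On the left-hand side C7 is the bridgehead bonded to N4, N6 and C5; on the right-hand side it is the ring carbon between N6 and C5.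

At neither level is a structure relaxed again: reactants and products stand as optimised at B3LYP-D3(BJ)/def2-SVP; the four reaction energies are electronic energies, computed for the gas phase; a difference of 1.0 kcal/mol or less is too close to call; above that, the lower reaction energy is the more negative or less positive one; either member's reaction energy is a difference between the separate, relaxed molecules of the two sides: right-hand side less left-hand side.

The reaction energies at B3LYP-D3(BJ)/def2-SVP are -57.7 kcal/mol (the hydroxymethyl member) and -60.1 kcal/mol (the (methoxycarbonyl)methyl member), so that the (methoxycarbonyl)methyl member lies 2.4 kcal/mol lower.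

At B3LYP-D3(BJ)/def2-TZVP the reaction energy of the hydroxymethyl member is -63.1 kcal/mol and that of the (methoxycarbonyl)methyl member -64.9 kcal/mol: a difference of 1.8 kcal/mol, and the (methoxycarbonyl)methyl member lies lower.

The difference, the (methoxycarbonyl)methyl member's reaction energy less the hydroxymethyl member's, is itself a reaction energy: that of a formal exchange, the (methoxycarbonyl)methyl member's reaction run forwards and the hydroxymethyl member's run backwards.

As the level changes, the hydroxymethyl member's reaction energy shifts by -5.4 kcal/mol, the (methoxycarbonyl)methyl member's by -4.8 kcal/mol; that takes the difference from -2.4 kcal/mol to -1.8 kcal/mol: a change of 0.6 kcal/mol.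

For this class the count runs over 53 pairs, which draw on 42 reactions: a pair's difference changes by a median of 0.2 kcal/mol, against 4.2 kcal/mol for a reaction energy alone, both as sizes; in eight pairs out of ten the change is 0.4 kcal/mol or less; of 30 pairs with a lower member at B3LYP-D3(BJ)/def2-SVP, that member is still the lower at B3LYP-D3(BJ)/def2-TZVP in 29, the other one in none, and the call is too close in 1; the pairs counted for the class include this pair.

For one more pair from the class, the difference at B3LYP-D3(BJ)/def2-TZVP can be put equal to the one at B3LYP-D3(BJ)/def2-SVP, a rule that is off by 0.4 kcal/mol or less eight times out of ten; of the 30 ranked pairs the ranking survives in 29; single reaction energies are shifted at least twice as much, 4.2 kcal/mol against 0.2 kcal/mol in the median; agreement between the two settings is counted; the accuracy of either level is a separate matter.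

Held against that rule, this pair's difference changes by 0.6 kcal/mol, outside the rule's 0.4 kcal/mol; at B3LYP-D3(BJ)/def2-SVP as at B3LYP-D3(BJ)/def2-TZVP, the lower reaction energy belongs to the (methoxycarbonyl)methyl member.

How often such an estimate holds was counted on some computed cases of the class; for further cases it may hold less often.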